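`CC[c:2]1nc[cH:8][n:6][n:4]1.Fc1cccc([C:7]#[CH:9])c1`

Which bonds have to be made and broken at C2, N4, N6, C7, C8 and C9 in this step, `CC[c:2]1nc[cH:8][n:6][n:4]1.Fc1cccc([C:7]#[CH:9])c1>>CC[c:2]1nc[cH:8][cH:9][c:7]1-c1cccc(F)c1.[N:6]#[N:4]`? As drawn, from left to right, this step is a Diels-Alder reaction of a triazine or pyridazine with an alkyne in which dinitrogen leaves in the same kinetic step. From the saddle point the path followed at this level leads down to the aromatic ring and dinitrogen and passes the bicyclic adduct's geometry without stopping at a minimum.

Take the new bonds: C2-C7 forms, and C8-C9 forms. And what is lost? C2-N4 breaks, and N6-C8 breaks.

What do you have on the left? Two molecules. One is a triazine, a six-membered ring of three nitrogen atoms and three carbon atoms, with an ethyl group on one ring carbon. The other is a terminal alkyne carrying a fluorophenyl ring, with the fluorine meta to the alkyne.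

Where do you find the reacting atoms? In the triazine, C2 carries the ethyl group and stands between N4 and the unlabelled ring nitrogen. C8 carries a hydrogen and is bonded to N6, while N4 and N6 are bonded to each other and carry no substituent. In the alkyne, a triple bond joins C7, which carries the fluorophenyl ring, to C9, which carries a hydrogen.

And what do you have on the right? One product is a pyridine, a six-membered ring with one nitrogen atom. In it, C2 keeps its ethyl group and is bonded to the ring nitrogen and to C7, C7 keeps the fluorophenyl ring, and C7-C9 is a ring bond. The other product is dinitrogen, with N4 and N6 joined by a triple bond.

Each reaction energy is taken between the separate, relaxed molecules of the two sides; the geometries come from B3LYP-D3(BJ)/def2-SVP and stay the same at both levels; the comparison is of electronic energies in the gas phase. This step's reaction energy reads -94.9 kcal/mol at B3LYP-D3(BJ)/def2-SVP and -97.6 kcal/mol at ωB97M-V/def2-TZVP: the reaction energy shifts by -2.7 kcal/mol. In this class, with 156 steps counted, the median shift is -2.1 kcal/mol and eight of ten fall between -3.2 kcal/mol and -1.1 kcal/mol; this step, one of those counted, lies inside that span. For a further step of this class, the class's rule gives its reaction energy at ωB97M-V/def2-TZVP as the one at B3LYP-D3(BJ)/def2-SVP less 2.1 kcal/mol, usually to within 1.1 kcal/mol, as far as that span reaches from the median; it is the shift's spread that the margin measures: how near either level comes to the true value is another matter. This step by the rule: -94.9 kcal/mol less 2.1 kcal/mol comes to -97.0 kcal/mol; the value computed at ωB97M-V/def2-TZVP is -97.6 kcal/mol; the difference, 0.6 kcal/mol, is inside the margin.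

How often such an estimate holds was counted on some computed cases of the class; for further cases it may hold less often.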